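I start with the carbon that carries the hydrogen that moves. In `C[C@@H:8](c1cccc(C#N)c1)/[CH:4]=[CH:9]\[CH:5]=[CH2:7]`, C8 bears four things: H8, a methyl group, a benzene ring with a cyano group at the meta position, and C4. From C4 a chain runs on. C4 is doubly bonded to C9, C9 is singly bonded to C5, and C5 is doubly bonded to C7, a methylene end. The other starting structure is `C[C@H:8](c1cccc(C#N)c1)/[CH:4]=[CH:9]\[CH:5]=[CH2:7]`. I compare the two and find one change, the handedness at C8. I read them as mirror images, and the hand drawn is arbitrary: either enantiomer can take either of the paths that follow.

What has to happen? The step as drawn on one path is `C[C@@H:8](c1cccc(C#N)c1)/[CH:4]=[CH:9]\[CH:5]=[CH2:7]>>C/[C:8](c1cccc(C#N)c1)=[CH:4]\[CH:9]=[CH:5]/[CH3:7]`. On the other it is `C[C@H:8](c1cccc(C#N)c1)/[CH:4]=[CH:9]\[CH:5]=[CH2:7]>>C/[C:8](c1cccc(C#N)c1)=[CH:4]/[CH:9]=[CH:5]\[CH3:7]`. I follow the labels. H8 leaves C8 and lands on C7. H8-C7 forms and H8-C8 breaks. C8-C4 rises to a double bond and C9-C5 rises to a double bond. C4-C9 drops to a single bond and C5-C7 drops to a single bond. C8 starts with four neighbours and ends with three. C7 starts as a methylene end and ends as a methyl group. The stereocentre is gone, so the handedness of the start gives way to the geometry of a new double bond.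

The bonds are the same on both paths, and the paths go by their names. The names come from the products, `[CH3:7]/[CH:5]=[CH:9]\[CH:4]=[C:8](/C)c1cccc(C#N)c1` for the EZ-alkenes and `[CH3:7]/[CH:5]=[CH:9]\[CH:4]=[C:8](\C)c1cccc(C#N)c1` for the ZZ-alkenes. I read the new double bond in each. In the EZ-alkenes product, the methyl group on C8 stands cis to C9 and the ring stands trans. In the ZZ-alkenes product, the ring stands cis to C9 and the methyl group stands trans. C9-C5 is drawn alike in both.

The forecaster reasoned that the mirror-image reactants would share one energy. It reasoned that only the transition states could then differ. It mistakenly took the group in the cis slot on C8 to press against the hydrogen on C9, which in the cyclic transition state of such a shift points outward, away from that group. The forecaster thought that a small methyl group would take that slot on the EZ-alkenes path. The flat ring would have to take it on the ZZ-alkenes path. On that premise, the ring, kept coplanar, should bump into that hydrogen. Twisting would give up the overlap it could lend to a delocalized transition state. The forecaster expected that the EZ-alkenes path would have the lower barrier.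

Now I need energies, and energies are given in electronic energy at ωB97M-V/def2-TZVP//B3LYP-D3(BJ)/def2-SVP in the gas phase and a barrier is counted from the reactant at its lowest located minimum, unless something else is named. The blind forecast that the EZ-alkenes path would have the lower barrier does not hold: the barrier in electronic energy above the reactant at its lowest located minimum at ωB97M-V/def2-TZVP//B3LYP-D3(BJ)/def2-SVP in the gas phase on the ZZ-alkenes path, 38.0 kcal/mol, and that on the EZ-alkenes path, 37.1 kcal/mol, are about the same.

I go inside each saddle point next, and for that I fix my yardstick: the bond orders are of Wiberg's kind, in the IAO basis, at B3LYP-D3(BJ)/def2-SVP. I take the EZ-alkenes path. H8-C7 at the EZ-alkenes transition state, 1.43 Å, and H8-C8, 1.43 Å, are about the same. At the EZ-alkenes transition state, H8-C8 and H8-C7 are about equally far along. Now the ZZ-alkenes path. H8-C7 at the ZZ-alkenes transition state, 1.44 Å, and H8-C8, 1.45 Å, are about the same. At the ZZ-alkenes transition state, H8-C8 and H8-C7 are about equally far along.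

I return to the two barriers and commit. The barrier in electronic energy above the reactant at its lowest located minimum at ωB97M-V/def2-TZVP//B3LYP-D3(BJ)/def2-SVP in the gas phase of the EZ-alkenes path and that of the ZZ-alkenes path lie 0.9 kcal/mol apart, which counts as about the same. I draw the line there: the EZ-alkenes path and the ZZ-alkenes path lie too close to name a winner.

Where on the path does each saddle point stand? The transition state is central in both paths. I lay the two side by side: the two paths are about the same in the H8-C7 distance, the H8-C8 distance, the mean share of their change in bond order that the two forming and breaking bonds have made and the synchronicity, all at the transition state. The drawn difference stays where I found it, in the group that stands cis to C9.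

I go on to the products. The reaction energy in electronic energy between the reactant and the product, each at its lowest located minimum at ωB97M-V/def2-TZVP//B3LYP-D3(BJ)/def2-SVP in the gas phase on the ZZ-alkenes path, -4.7 kcal/mol, and that on the EZ-alkenes path, -4.6 kcal/mol, are about the same. I end on a second pair of barriers: the barrier in electronic energy above the reactant at its lowest located minimum at B3LYP-D3(BJ)/def2-SVP in the gas phase on the ZZ-alkenes path, 33.5 kcal/mol, and that on the EZ-alkenes path, 32.7 kcal/mol, are about the same.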